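As drawn, `C[C:6](CCCC/[CH:7]=[CH:3]/[CH:5]=[CH2:1])=[CH2:9]>>C[C@@:6]12CCCC[C@@H:7]1[CH:3]=[CH:5][CH2:1][CH2:9]2` places a methyl group on C6, which also holds the methylene end C9, and a chain of four methylene groups runs from C6 to C7. C7 and C3 share a double bond, C5 and C1 share another, and C1 is a methylene end as well. C7, C3 and C5 each bear one hydrogen. Two bonds form, C1-C9 and C7-C6. In the same step C1-C5, C3-C7 and C9-C6 each drop to a single bond, and C5-C3 rises to a double bond. C6 ends up with four carbon neighbours.

As drawn, from left to right, this step is an intramolecular Diels-Alder reaction.

The saddle point between these two structures and the minima on both sides were optimised at B3LYP-D3(BJ)/def2-SVP. The ring fusion at that saddle point is cis. Every other level named below is a single point on those geometries. How high does this saddle point stand above the reactant? How far does that number differ from one level to the next? And how large is the reaction energy at each level? The level is B3LYP-D3(BJ)/def2-SVP in the gas phase, the energies are given in electronic energy and a barrier is counted from the reactant at its lowest located minimum, unless something else is named.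

Start with the two levels that share a name stem with the geometry's own. From B3LYP-D3(BJ)/def2-SVP to B3LYP/6-31G(d)//B3LYP-D3(BJ)/def2-SVP the barrier, counted from the reactant at its lowest located minimum, rises by 8.5 kcal/mol; both barriers are in electronic energy in the gas phase. Next in the series, from B3LYP-D3(BJ)/def2-SVP to B3LYP/def2-SVP//B3LYP-D3(BJ)/def2-SVP the barrier, counted from the reactant at its lowest located minimum, rises by 8.2 kcal/mol; both barriers are in electronic energy in the gas phase. Among the other names, from B3LYP-D3(BJ)/def2-SVP to M06-2X/6-311+G(d,p)//B3LYP-D3(BJ)/def2-SVP the barrier, counted from the reactant at its lowest located minimum, rises by 3.0 kcal/mol; both barriers are in electronic energy in the gas phase. Then, from B3LYP-D3(BJ)/def2-SVP to PBE0-D3(BJ)/def2-TZVP//B3LYP-D3(BJ)/def2-SVP the barrier, counted from the reactant at its lowest located minimum, moves by 0.6 kcal/mol: the two values count as about the same; both barriers are in electronic energy in the gas phase. In the final case, from B3LYP-D3(BJ)/def2-SVP to ωB97M-V/def2-TZVP//B3LYP-D3(BJ)/def2-SVP the barrier, counted from the reactant at its lowest located minimum, rises by 5.5 kcal/mol; both barriers are in electronic energy in the gas phase.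

Now the barriers themselves, in the same order, with the geometry's own level at the head. Level by level, the barrier in electronic energy above the reactant at its lowest located minimum in the gas phase, always with the saddle point and the minima on both sides as optimised at B3LYP-D3(BJ)/def2-SVP, comes to 28.3 kcal/mol at B3LYP-D3(BJ)/def2-SVP, 36.8 kcal/mol at B3LYP/6-31G(d), 36.5 kcal/mol at B3LYP/def2-SVP, 31.3 kcal/mol at M06-2X/6-311+G(d,p), 28.9 kcal/mol at PBE0-D3(BJ)/def2-TZVP and 33.8 kcal/mol at ωB97M-V/def2-TZVP.

The last question concerns the whole step from reactant to product. The step comes with a reaction energy of -38.4 kcal/mol in electronic energy between the reactant and the product, each at its lowest located minimum at B3LYP-D3(BJ)/def2-SVP in the gas phase. Among the single points stand a reaction energy of -30.9 kcal/mol in electronic energy between the reactant and the product, each at its lowest located minimum at B3LYP/6-31G(d)//B3LYP-D3(BJ)/def2-SVP in the gas phase and a reaction energy of -31.4 kcal/mol in electronic energy between the reactant and the product, each at its lowest located minimum at B3LYP/def2-SVP//B3LYP-D3(BJ)/def2-SVP in the gas phase. The other names bring a reaction energy of -40.7 kcal/mol in electronic energy between the reactant and the product, each at its lowest located minimum at M06-2X/6-311+G(d,p)//B3LYP-D3(BJ)/def2-SVP in the gas phase and a reaction energy of -42.9 kcal/mol in electronic energy between the reactant and the product, each at its lowest located minimum at PBE0-D3(BJ)/def2-TZVP//B3LYP-D3(BJ)/def2-SVP in the gas phase. The series closes with a reaction energy of -41.1 kcal/mol in electronic energy between the reactant and the product, each at its lowest located minimum at ωB97M-V/def2-TZVP//B3LYP-D3(BJ)/def2-SVP in the gas phase.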